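The forecaster could see the structures and the bonds that change, and it could see no number of the calculation. The step is `C=[C:4](C)[C:5](=[O:6])[NH:1]N>>[O+:6]#[C-:5].C=[C:4](C)[NH:1]N`. The reactant carries O6 on C5, and C5 is bonded to both C4 and N1. C4 bears a methyl group and a methylene end, and N1 bears the second nitrogen. On the product side, N1 and C4 are bonded directly and C5 has left with O6 as carbon monoxide. N1-C4 is the new bond, while C5-C4 and N1-C5 break in the same step.

The forecaster pictured a concerted migration of the alkenyl group from C5 onto N1. It expected a tight three-membered arrangement of C4, C5 and N1, with C4 bridging the carbon it would leave and the nitrogen it would join. The forecaster reasoned that such a migration would be costly. It argued that the nitrogen lone pair would be tied into the carbonyl in the reactant. It assumed that C5 would give up its bonding before the carbon-oxygen triple bond was complete, and that C4 would be bonded partly to two centres. The forecaster judged the products to be less stable than the conjugated hydrazide. The step should therefore be endothermic, and the forecaster concluded that the transition state would be late. It expected C5-C4 to be long at that point, stretched beyond a normal single bond. It expected N1-C4 to be shorter than C5-C4 yet still longer than a finished bond. The barrier should lie in the range of concerted loss of carbon monoxide from carbonyl compounds.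

The calculation locates a transition state with a single imaginary frequency of 617i cm-1. At the carbon-carbon link the optimised structures have a C5-C4 distance of 1.51 Å at the reactant end of the path and a C5-C4 distance of 1.58 Å at the transition state. The forecast of 2.05 Å for C5-C4 was 0.47 Å too long. Of the stretching of the three forming and breaking bonds in the imaginary mode, C5-C4 makes up 16%. The new bond to nitrogen comes next, and the path offers an N1-C4 distance of 1.39 Å at the product end of the path and an N1-C4 distance of 1.66 Å at the transition state. The forecast of 1.85 Å for N1-C4 was 0.19 Å too long. Of the stretching of the three forming and breaking bonds in the imaginary mode, N1-C4 makes up 33%. The remaining bond, between the carbonyl carbon and nitrogen, shows an N1-C5 distance of 1.37 Å at the reactant end of the path and an N1-C5 distance of 1.64 Å at the transition state. Of the stretching of the three forming and breaking bonds in the imaginary mode, N1-C5 makes up 50%.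

The bond orders are of Wiberg's kind, in the IAO basis and the charges are IAO charges, at B3LYP-D3(BJ)/def2-SVP. How far has each bond come? The transition state carries an N1-C4 bond order of 0.63 at the transition state, a C5-C4 bond order of 0.77 and an N1-C5 bond order of 0.71. The bond within the departing carbon monoxide shows a C5-O6 bond order of 1.88. N1-C4 has covered 56% of the way to its product bond order, and C5-C4 has covered 21% of the way to its product bond order. N1-C5 has covered 42% of the way to its product bond order, and the three forming and breaking bonds have made 40% of their change in bond order on average. Along the path the bonds change in one stage, with a synchronicity of 0.77 at the transition state. The blind forecast that the transition state would be late does not hold: this is an early transition state.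

The calculation places a charge of 0.39 e on C5 at the reactant end of the path and a charge of 0.25 e on C5 at the transition state. The migrating carbon carries a charge of -0.04 e on C4 at the reactant end of the path and a charge of 0.11 e on C4 at the transition state.

The energy of the step remains. Barriers are counted from the minimum at the reactant end of the path; unless something else is named they are given in electronic energy, in the gas phase, at M06-2X/def2-TZVP//B3LYP-D3(BJ)/def2-SVP. Across the whole step the calculation gives a reaction energy in electronic energy between the minima at the two ends of the path at M06-2X/def2-TZVP//B3LYP-D3(BJ)/def2-SVP in the gas phase that comes to 16.0 kcal/mol. The climb to the transition state comes out as a barrier in electronic energy above the minimum at the reactant end of the path at M06-2X/def2-TZVP//B3LYP-D3(BJ)/def2-SVP in the gas phase that comes to 91.4 kcal/mol. The blind forecast of 66.0 kcal/mol for the barrier in electronic energy above the minimum at the reactant end of the path at M06-2X/def2-TZVP//B3LYP-D3(BJ)/def2-SVP in the gas phase was 25.4 kcal/mol too low.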